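`C1C[N+:7]([O-:3])=[CH:8]C1.C[C:6](C)=[CH2:1]`

The ring in which the bonds change has five atoms at the saddle point, C8, N7, O3, C1 and C6, and the step that passes through it is `C1C[N+:7]([O-:3])=[CH:8]C1.C[C:6](C)=[CH2:1]>>C[C:6]1(C)[C@@H:8]2CCC[N:7]2[O:3][CH2:1]1`. The step drawn here, read from left to right, is a 1,3-dipolar cycloaddition of a nitrone to an alkene.

Start with the left side. In `C1C[N+:7]([O-:3])=[CH:8]C1`, N7 carries the positive formal charge and O3 the negative one. N7 is double-bonded to C8, which holds one hydrogen, and a chain of three methylene carbons joins C8 back to N7. In `C[C:6](C)=[CH2:1]`, C6 bears two methyl groups and is double-bonded to C1, the methylene end. On the right side, `C[C:6]1(C)[C@@H:8]2CCC[N:7]2[O:3][CH2:1]1` has C8 bonded to C6 and O3 bonded to C1, and both formal charges are gone. Two bonds form: C8-C6 and O3-C1. C8-N7 drops to a single bond, and C6-C1 drops to a single bond.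

That much comes from the drawing alone. The energies need structures: the saddle point and the minima on both sides were optimised at B3LYP-D3(BJ)/def2-SVP, and every other level in these notes is a single point on those geometries. Open questions for this one saddle point: what does going to B3LYP-D3(BJ)/6-31G(d) do to the barrier? What does going to B3LYP-D3(BJ)/def2-TZVP do to it? How high is the barrier at each level, and what is the reaction energy at each?

Here the level is B3LYP-D3(BJ)/def2-SVP in the gas phase, energies are told in electronic energy and a barrier is measured from the separated molecules, save where something else is named. Shifts go down before the barriers themselves, one basis set after another. In electronic energy in the gas phase, the change from B3LYP-D3(BJ)/def2-SVP to B3LYP-D3(BJ)/6-31G(d)//B3LYP-D3(BJ)/def2-SVP moves the barrier, counted from the separated molecules, by 0.1 kcal/mol: the two values count as about the same. Now the other basis set: in electronic energy in the gas phase, the change from B3LYP-D3(BJ)/def2-SVP to B3LYP-D3(BJ)/def2-TZVP//B3LYP-D3(BJ)/def2-SVP raises the barrier, counted from the separated molecules, by 5.3 kcal/mol.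

Next come the barriers, with the geometry's own level in front and the other two in the same order as the shifts. Keeping the structures of the saddle point and of the minima on both sides as B3LYP-D3(BJ)/def2-SVP gave them, the barrier in electronic energy above the separated molecules in the gas phase is 12.6 kcal/mol at B3LYP-D3(BJ)/def2-SVP, 12.7 kcal/mol at B3LYP-D3(BJ)/6-31G(d) and 17.9 kcal/mol at B3LYP-D3(BJ)/def2-TZVP.

Separate entry for the step as a whole, from the reactants to the product, again with the same three levels in the same order. The calculation gives a -24.9 kcal/mol reaction energy at B3LYP-D3(BJ)/def2-SVP in the gas phase, in electronic energy, between the separate, relaxed molecules of the two sides. Next to that entry goes a -26.2 kcal/mol reaction energy at B3LYP-D3(BJ)/6-31G(d)//B3LYP-D3(BJ)/def2-SVP in the gas phase, in electronic energy, between the separate, relaxed molecules of the two sides. The third entry is a -17.6 kcal/mol reaction energy at B3LYP-D3(BJ)/def2-TZVP//B3LYP-D3(BJ)/def2-SVP in the gas phase, in electronic energy, between the separate, relaxed molecules of the two sides. Outside that comparison, ωB97M-V/def2-TZVP, which benchmarks usually find more accurate, gives this step a barrier of 17.8 kcal/mol and a reaction energy of -29.5 kcal/mol on the same geometries.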